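`CO[C:1]1=[CH:6][C:9](=O)[C@@H:5]1CC#N>>CO/[C:1]([CH:6]=[C:9]=O)=[CH:5]/CC#N`

`CO[C:1]1=[CH:6][C:9](=O)[C@@H:5]1C[Si](C)(C)C>>CO/[C:1]([CH:6]=[C:9]=O)=[CH:5]/C[Si](C)(C)C`

The two reactions shown share their class: either one, taken from left to right as drawn, is an electrocyclic ring opening of a cyclobutenone to a vinylketene.

The single change between the two structures is the group on C5: the cyanomethyl member carries a cyanomethyl group there, and the (trimethylsilyl)methyl member carries a (trimethylsilyl)methyl group. On the left-hand side of each reaction stands a four-membered ring ketone with a methoxy group. Its ring atoms run C1, C6, C9, C5: C1 bears the methoxy group and is double-bonded to C6, C9 is the carbonyl carbon, and C5 is a stereocentre. On the right-hand side stands an open chain ending in a ketene, with the ring gone. The changes are the same in both members. C9-C5 breaks, C9-C6 rises to a double bond, C1-C5 rises to a double bond, and C6-C1 drops to a single bond. C5 is no stereocentre on the right-hand side. The varied group stands directly on C5 on each side: on the left on one end of C9-C5, on the right on one end of C1-C5. Its methylene carbon is the atom bonded to C5, and the cyano group or the trimethylsilyl group stands on that methylene, two bonds from C5.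

The four reaction energies are electronic energies, computed at B3LYP-D3(BJ)/def2-SVP; one definition serves both members: right-hand side less left-hand side, taken between the reactant and the product, each at its lowest located minimum; a difference of 1.0 kcal/mol or less is too close to call; above that, the lower reaction energy is the more negative or less positive one; the four numbers rest on the structures optimised in the gas phase. For the reaction energy in the gas phase the calculation returns 2.2 kcal/mol for the cyanomethyl member and 3.8 kcal/mol for the (trimethylsilyl)methyl member: a difference of 1.6 kcal/mol, and the cyanomethyl member lies lower. Taken in a conductor-like polarizable continuum model of acetonitrile, the reaction energy is 5.2 kcal/mol in the cyanomethyl member's case and 6.7 kcal/mol in the (trimethylsilyl)methyl member's: a difference of 1.5 kcal/mol, and the cyanomethyl member lies lower. The (trimethylsilyl)methyl member's reaction energy less the cyanomethyl member's equals the energy of an exchange on paper, in which the (trimethylsilyl)methyl member's reaction runs forwards and the cyanomethyl member's backwards. From the gas phase to the conductor-like model of acetonitrile, +3.0 kcal/mol is the shift of the cyanomethyl member's reaction energy and +2.9 kcal/mol that of the (trimethylsilyl)methyl member's; the difference between the two changes by 0.1 kcal/mol, from +1.6 kcal/mol to +1.5 kcal/mol. For 275 pairs from 256 reactions of the class, 0.5 kcal/mol is the median size of a difference's change, 1.8 kcal/mol that of a reaction energy's shift; in eight pairs out of ten the change is 1.0 kcal/mol or less; ranking is possible in the gas phase for 198 pairs: in the conductor-like model of acetonitrile the ranking comes out the same in 184, opposite in none, too close to call in 14; that count includes this pair. For one more pair from the class, carry the difference in the gas phase over unchanged; eight times out of ten the difference in the conductor-like model of acetonitrile lies within 1.0 kcal/mol of that; the ranking is kept in 184 of 198 ranked pairs; for a single reaction energy the median shift is 1.8 kcal/mol, two times the difference's 0.5 kcal/mol or more; whether the continuum model is right in itself, these counts do not say. For this pair the rule is off by 0.1 kcal/mol, a miss within the 1.0 kcal/mol that covers eight pairs in ten; and the cyanomethyl member keeps the lower reaction energy from the gas phase to the conductor-like model of acetonitrile.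

How often such an estimate holds was counted on some computed cases of the class; for further cases it may hold less often.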